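How high is the barrier of the step `[c:5]1([c:9]([O:7][CH2:3][CH:13]=[CH2:2])[cH:12][cH:4][cH:6][c:10]1C(NN(C(C)(C)C)C(c1cc(cc(C)c1)C)=O)=O)C>>N(C(C)(C)C)(C(c1cc(C)cc(C)c1)=O)NC(=O)[C:10]1[CH:6]=[CH:4][C@H:12]([C:9](=[O:7])[C:5]=1C)[CH2:2][CH:13]=[CH2:3]`, and how long are C2-C12 and C3-O7 at its transition state?

On seeing the structures, the forecaster thought that the main cost would be the ring giving up its aromatic character. This is the Claisen rearrangement of an allyl aryl ether.

In the reactant, O7 links the ring carbon C9 to the allyl group through C3, while C13 and C2 are the two alkene carbons. C5 carries a methyl group, C10 carries the carbonyl group of the hydrazide side chain, and C12 carries a hydrogen. In the product, C2-C12 is a new bond and C3-O7 is lost. O7-C9 becomes a double bond, C13-C3 rises to a double bond, and C2-C13 becomes single. In the ring, C4-C6 and C10-C5 rise to double bonds, while C9-C12, C12-C4, C6-C10 and C9-C5 drop to single bonds.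

The forecaster reasoned that the product should lie well uphill of the reactant. It expected the new carbonyl group and the new carbon-carbon bond to offset only part of the loss in the ring. The forecaster expected no stabilisation of the somewhat polar transition state in the gas phase. The forecaster judged that the carbonyl group on C10 would shift the barrier only slightly and that the remote hydrazide part would have little effect. The forecaster pictured a somewhat dissociative transition state with the breaking of C3-O7 running ahead of the making of C2-C12. It expected C3-O7 to be clearly stretched beyond its length in the reactant. The forecaster expected C2-C12 to stay long because C12 would be a reluctant partner.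

The structures and energies rest on a neural network potential, OrbMol v2. Barriers count from the minimum on the reactant side, in gas-phase electronic energy.

The computation shows a 36.8 kcal/mol barrier; the blind forecast of 36.0 kcal/mol for the barrier ended up 0.8 kcal/mol too low. For the overall step there is a reaction energy that comes to 9.2 kcal/mol from one end of the path to the other. The path started from one initial conformer.

Now the saddle point itself. Wiberg bond orders are those of GFN2-xTB. Within the ring, the computed structure shows a bond order of 1.20 for C9-C12 in the transition state, a bond order of 1.25 for C12-C4 and a bond order of 1.16 for C9-C5. Two other ring bonds on the list show a bond order of 1.60 for C4-C6 and a bond order of 1.53 for C10-C5. The oxygen on C9 comes in with a bond order of 1.43 for O7-C9. The three allyl carbons show a bond order of 1.48 for C13-C3 and a bond order of 1.45 for C2-C13. The bond that forms and the bond that breaks have a bond order of 0.36 for C2-C12 and a bond order of 0.33 for C3-O7.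

Next come the distances of the new carbon-carbon bond: the product has C2-C12 of length 1.56 Å at the path's end, and the saddle point has C2-C12 at 2.13 Å at the saddle. The forecast of 2.30 Å for C2-C12 came out 0.17 Å too long.

For the carbon-oxygen bond, the reactant has C3-O7 at 1.44 Å at the path's reactant end, and the saddle point has C3-O7 at 2.05 Å at the transition state. The guess of 2.08 Å for C3-O7 ended up 0.03 Å too long. The potential imitates ωB97M-V with def2-TZVPD. A shift fitted to DFT on similar steps lowered the energy of the saddle point by three tenths of a kcal/mol.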